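In `[CH:8]#[N+:6][CH2-:4].CCOC(=O)[CH:2]=[C:5](C)C>>CCOC(=O)[C@H:2]1[CH:8]=[N:6][CH2:4][C:5]1(C)C` two bonds have to be made, C8-C2 and C4-C5, and the C2-C5 double bond drops to a single bond.

The step drawn here, read from left to right, is a 1,3-dipolar cycloaddition of a nitrile ylide to an alkene.

On the left stands the ylide, a chain of three heavy atoms. C8 carries one hydrogen and a triple bond to N6, N6 holds the formal positive charge, and C4 is a methylene end with the formal negative charge. Its partner is an ethyl ester with the alkene right next to the carbonyl carbon: C2 carries one hydrogen and the ester group, and C5 carries two methyl groups.

On the right stands one neutral molecule, a five-membered ring with the atoms in the order C2, C8, N6, C4, C5. N6 is now an imine nitrogen, double-bonded to C8, and C8 still has its hydrogen. Neither N6 nor C4 bears a formal charge here. The ester group on C2 lies outside the ring, and C2 is drawn with a defined configuration. C5 now has four carbon neighbours: C2, C4 and its two methyl groups.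

Only the level of the energy changes: the geometries are those of B3LYP-D3(BJ)/def2-SVP; all energies are electronic energies in the gas phase; each reaction energy is taken between the separate, relaxed molecules of the two sides.

The reaction energy of this step is -64.8 kcal/mol at B3LYP-D3(BJ)/def2-SVP, -72.5 kcal/mol at ωB97M-V/def2-TZVP; the shift is -7.7 kcal/mol.

Among the 262 steps counted for this class, the shift has its median at -6.6 kcal/mol; -7.9 kcal/mol to -5.8 kcal/mol holds eight of ten; this step is among those counted and lies inside that span.

Given a further step of the class, the reaction energy at ωB97M-V/def2-TZVP is estimated as the one at B3LYP-D3(BJ)/def2-SVP less 6.6 kcal/mol; the margin is 1.3 kcal/mol, that span's farthest reach from its median; such a margin covers the move from one level to the other and says nothing of the error left at the second.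

For this step the rule yields -64.8 kcal/mol less 6.6 kcal/mol, that is -71.4 kcal/mol, against -72.5 kcal/mol at ωB97M-V/def2-TZVP, 1.1 kcal/mol away, inside the margin.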